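Let us put the two reactions side by side on the board and read the drawings. Here is the methyl member, `C[N:8]=[N+:6]=[N-:5].C[C:7]#[C:1]C(F)F>>C[n:8]1[n:6][n:5][c:1](C(F)F)[c:7]1C`, and here is the 2-chlorophenyl member, `Clc1ccccc1[N:8]=[N+:6]=[N-:5].C[C:7]#[C:1]C(F)F>>C[c:7]1[n:8](-c2ccccc2Cl)[n:6][n:5][c:1]1C(F)F`. The alkyne partner is identical in both: C7 carries a methyl group and C1 carries a difluoromethyl group. In the azide, N8 carries the varied group, N6 is the middle nitrogen and N5 is the open terminal nitrogen, with no group on it. Two new bonds form, N8-C7 and N5-C1. Both drawings end in a ring of five atoms, with the varied group on N8 and the difluoromethyl group on C1, next to N5.

So the one change we have made sits directly on a reacting atom: N8 gains a bond, and that is the atom whose group we swap. N5 sits two bonds from N8, at the other end of the azide. Nothing on the alkyne is touched.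

What does this swap do to the barrier? And what do we find at the transition state, at N8 and at the other end of the azide? Where does each step end?

We begin with the energies. For these, unless something else is named, an energy here is an electronic energy at ωB97M-V/def2-TZVP on geometries from B3LYP-D3(BJ)/def2-SVP in the gas phase and a barrier is counted from the complex of the two partners. In the calculation, from the methyl member to the 2-chlorophenyl member the barrier in electronic energy above the complex of the two partners at ωB97M-V/def2-TZVP//B3LYP-D3(BJ)/def2-SVP in the gas phase goes down by 1.5 kcal/mol, from 23.9 kcal/mol to 22.4 kcal/mol.

Now we go to each transition state and take the new bonds in turn. For this part, bond orders are Wiberg bond orders in the IAO basis and charges are IAO charges, at B3LYP-D3(BJ)/def2-SVP. The group stands on N8. The bond to ask about is N8-C7, and then N5-C1 at the other end. How far has each come in the methyl member? At the transition state of the methyl member, N5-C1 and N8-C7 are about equally far along. And with the 2-chlorophenyl group on N8? At the transition state of the 2-chlorophenyl member, N5-C1 and N8-C7 are about equally far along.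

Where do the saddle points lie along the path? The transition state is early in both members. Several quantities at the two saddle points can be set side by side, and the two members are about the same in the mean share of their change in bond order that the two forming bonds have made, the charge on N8, the charge on C7 and the charge on C1, all at the transition state.

We spend our time on what differs. How evenly do the two new bonds change in each member? The synchronicity at the transition state of the methyl member, 0.96, is larger than that at the transition state of the 2-chlorophenyl member, 0.90. Then we look at the open terminal nitrogen, two bonds from the swapped group. The charge on N5 at the transition state of the 2-chlorophenyl member, -0.14 e, is more positive than that at the transition state of the methyl member, -0.17 e.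

Now the far end of the path, the finished ring. The reaction energy in electronic energy between the minima at the two ends of the path at ωB97M-V/def2-TZVP//B3LYP-D3(BJ)/def2-SVP in the gas phase for the 2-chlorophenyl member, -71.1 kcal/mol, is higher than that for the methyl member, -73.9 kcal/mol.

Our last look goes to the barriers from the geometry calculation itself. The methyl member has a barrier of 20.8 kcal/mol in electronic energy above the complex of the two partners at B3LYP-D3(BJ)/def2-SVP in the gas phase for the methyl member. The 2-chlorophenyl member has a barrier of 20.1 kcal/mol in electronic energy above the complex of the two partners at B3LYP-D3(BJ)/def2-SVP in the gas phase for the 2-chlorophenyl member.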